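`[Pd+:6](<-[P:2](c1ccccc1-c1c(OC)cccc1OC)(C1CCCCC1)C1CCCCC1)(<-[OH:3][B-:1](O)([c:5]1ccc(F)cc1)O)[c:4]1cc(n(CC)[s+]1[O-])=O>>[Pd:6]([c:4]1[s+]([O-])n(CC)c(=O)c1)(<-[P:2](C1CCCCC1)(c1c(-c2c(cccc2OC)OC)cccc1)C1CCCCC1)([c:5]1ccc(F)cc1)<-[OH:3][B:1](O)O`

C5 leaves B1 for Pd6. The step is an aryl transfer from boron to palladium (a transmetalation). Palladium is bonded to P2, to O3 and to C4, a carbon of a five-membered ring that also holds sulfur, nitrogen and a carbonyl carbon. The sulfur, next to C4 in that ring, carries an oxide oxygen, and the nitrogen carries an ethyl group. The neural network potential OrbMol v2 supplied both geometries and energies. B1 carries O3, two further hydroxyl groups and the fluorophenyl ring through C5, with the fluorine opposite C5 across that ring. The drawing leaves it out, but C5 bridges B1 and Pd6 from the start. Pd6 carries dimethoxybiphenylyl dicyclohexylphosphine through P2. In the end structure the aryl ring sits on palladium, and B1 holds three oxygens, with O3 still attached to the metal.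

The forecaster, given the drawing alone, took palladium for a cationic square-planar centre, with the ipso carbon C5 already leaning into the site opposite P2. It reasoned that little reorganisation was needed, as a negatively charged borate is a strong carbon donor and the electrophilic metal had only to pull the aryl group across. The four-membered ring of Pd6, O3, B1 and C5 therefore seemed likely to open over a modest barrier, the main cost being the stretch of a C5-B1 bond already weakened in the tetrahedral borate while boron began to planarise. In the gas phase the forecaster saw the separated charges on palladium and boron neutralised, which favoured the end of the step, offset in part by the new aryl group sitting opposite the strongly donating phosphine and by a weakening Pd6-O3 contact. It settled on a clear but not huge release of energy. A downhill step suggested an early to central saddle point, with C5-B1 only partly stretched and Pd6-C5 still longer than its final value. The aryl ring was taken to stay roughly perpendicular to the coordination plane throughout.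

The potential aims to copy ωB97M-V in def2-TZVPD. The path runs from the first minimum through the transition state to the second minimum. Energies are gas-phase electronic energy, measured from the first minimum, unless said otherwise. The computation gives an 11.1 kcal/mol barrier in electronic energy. The barrier comes from a single initial conformer. Alongside it stands a free energy barrier of 10.9 kcal/mol at 298 K (low modes after Grimme). The guess of 8.0 kcal/mol for the barrier in electronic energy proved 3.1 kcal/mol too low. The step ends 3.5 kcal/mol below its start in electronic energy, which leaves a barrier of 14.6 kcal/mol in electronic energy for the way back. In free energy at 298 K the end lies at -4.1 kcal/mol against the start. On end minus start in electronic energy the forecaster said -16.0 kcal/mol, which is 12.5 kcal/mol too low.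

The geometry comes next, with each verdict beside its value. At the saddle point the four atoms on Pd6 pair off, C5 across from P2 and O3 across from C4. Pd6-C5 reads 2.17 Å in the transition structure, against 2.37 Å in the first minimum and 2.03 Å in the second minimum, and the guess for the forming bond at the transition state, 2.27 Å, was 0.10 Å too long. C5-B1 is 1.65 Å in the first minimum and 2.00 Å at the saddle, and the forecast of 1.80 Å for the breaking bond at the transition state lay 0.20 Å too short. The remaining contacts on the metal complete the picture. Pd6-C4 is 1.97 Å in the first minimum, 1.98 Å at the saddle point and 1.97 Å in the second minimum. Pd6-P2 is 2.27 Å in the first minimum, 2.33 Å in the transition state and 2.42 Å in the second minimum. In the first minimum Pd6-O3 is 2.10 Å, at the transition state 2.12 Å. The oxygens on boron give the last measure of the path. In the first minimum the total of the angles between the oxygens at B1 is 329°, at the saddle point 342°, in the second minimum 360°. No further arrangement of the groups round palladium was computed.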